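Two molecules meet in this case, and the groups at their reacting atoms can be read straight from the drawing: `CC(=O)[CH:3]=[N+:2]=[N-:5].C[C:7](CO)=[CH2:1]>>CC(=O)[C@@H:3]1[N:2]=[N:5][CH2:1][C@@:7]1(C)CO`. As drawn, from left to right, this step is a 1,3-dipolar cycloaddition of a diazo compound to an alkene.

The diazo compound `CC(=O)[CH:3]=[N+:2]=[N-:5]` offers a chain of three reacting atoms: C3, N2 and N5. C3 carries one hydrogen and an acetyl group, and the carbonyl carbon of that group is bonded directly to C3. N2 is the central nitrogen and bears the formal positive charge. N5 is the terminal nitrogen, bears the formal negative charge and has no substituent. The alkene `C[C:7](CO)=[CH2:1]` offers its two carbons, C1 and C7. C1 is a methylene end with two hydrogens. C7 carries a methyl group and a hydroxymethyl group and has no hydrogen of its own. The hydroxyl oxygen stands two bonds away from C7, and the acetyl oxygen stands two bonds away from C3; neither oxygen is among the reacting atoms.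

Two bonds form in the step. C3-C7 forms between the two substituted carbons, one from each molecule. N5-C1 forms between the terminal nitrogen and the methylene end. In the same step, C3-N2 drops to a single bond and C7-C1 drops to a single bond. N2-N5 is drawn as a double bond on both sides of the arrow, so the drawing by itself assigns that bond no change.

The product `CC(=O)[C@@H:3]1[N:2]=[N:5][CH2:1][C@@:7]1(C)CO` is a five-membered ring made of C3, N2, N5, C1 and C7, and it carries no formal charges. In that ring, C3 keeps its hydrogen and its acetyl group, C7 keeps its methyl and hydroxymethyl groups, and C1 is a methylene group between N5 and C7. Both C3 and C7 are drawn as stereocentres. At the saddle point the reacting atoms form a ring of five atoms, and the acetyl carbonyl group is turned s-trans to the reacting C3-N2 double bond beside it.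

A bond's progress is the share made of its change in Wiberg bond order from end to end of the path; the energies, electronic, in the gas phase, at B3LYP-D3(BJ)/def2-SVP, count from the complex of the two partners. The barrier comes to 25.8 kcal/mol, the reaction energy to -16.3 kcal/mol. The saddle point has C3-C7 at 2.27 Å (bond order 0.33) and N5-C1 at 2.14 Å (bond order 0.39). There the two forming bonds have come 37% of their way on the mean; in its class, 657 steps computed alike, the median is 34% and eight of ten lie between 27% and 39%: this step lies inside that span. Up to a reaction energy of -23.3 kcal/mol, their median, these steps make up the more downhill half, with saddle points at a median of 32%; the other half at 37%: in this class the bonds have come less far at the saddle points of the more downhill steps; this step is of the less downhill half. Beside two other classes computed alike, from the most downhill on, each with its median reaction energy and the median of how far the bonds have come at its saddle points: an allylboration of an aldehyde, 67 steps: -36.4 kcal/mol, 38%; this step's class, 657 steps: -23.3 kcal/mol, 34%; a [1,5]-sigmatropic hydrogen shift, 508 steps: -3.4 kcal/mol, 49%. A next step of this step's class has 7 points to allow for around the class's median: eight of ten or more of its steps keep within that; less far the more downhill that next step is. For steps of this kind the more reliable ωB97M-V/def2-TZVP puts the reaction energy about 8 kcal/mol lower than B3LYP-D3(BJ)/def2-SVP does, which would make it about -24 kcal/mol for this step. At ωB97M-V/def2-TZVP the median reaction energy for this step's class would be about -31 kcal/mol in place of -23.3 kcal/mol.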